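Which bonds change in `[N-:9]=[N+:5]=[O:2].CC(=O)O[C:6]1=[CH:1]CCC1>>CC(=O)O[C@:6]12CCC[C@H:1]1[O:2][N:5]=[N:9]2`, and how high is the barrier of this step?

As drawn, from left to right, this step is a 1,3-dipolar cycloaddition of nitrous oxide to an alkene.

Two bonds have to be made, O2-C1 and N9-C6, and no bond has to break outright. O2-N5 drops to a single bond, and C1-C6 drops to a single bond. N9-N5 is drawn as a double bond on both sides of the arrow, so the drawn structures give it no change.

Nitrous oxide, `[N-:9]=[N+:5]=[O:2]`, is a chain of three atoms with N5 in the middle, the nitrogen N9 at one end and the oxygen O2 at the other. As drawn, N5 has a double bond to each end and bears a positive formal charge, N9 bears a negative formal charge, and O2 bears none. The two ends of this chain are the atoms that take up the new bonds.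

The partner, `CC(=O)O[C:6]1=[CH:1]CCC1`, is a cyclopentene ring with an acetate group on it. Its ring double bond joins C1 and C6. C6 carries the acetate group through the ester oxygen and has no hydrogen; C1 carries one hydrogen. The other three ring atoms are methylene carbons, and they stand outside the list of changing bonds, as does the acetate group.

The oxygen end O2 attaches to C1, the carbon with the hydrogen, and the nitrogen end N9 attaches to C6, the carbon with the acetate group. At the saddle point the reacting atoms O2, N5, N9, C6 and C1 form a ring of five atoms.

The product, `CC(=O)O[C@:6]12CCC[C@H:1]1[O:2][N:5]=[N:9]2`, has a new five-membered ring of C1, O2, N5, N9 and C6, fused to the carbocycle along C1-C6. C6 now bears the acetate group and N9, C1 bears O2 and its hydrogen, and both carbons are drawn as defined stereocentres. The product carries no formal charges.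

B3LYP-D3(BJ)/def2-SVP for energies, geometries and harmonic frequencies alike, ideal gases at 298.15 K and 1 atm each; in this class two molecules meet at the saddle point, and barriers count from the separated molecules. The Gibbs free energy of activation is the electronic barrier plus the changes in zero-point energy and thermal enthalpy, plus the entropy term, which is minus the temperature times the change in entropy. A correction of +12.6 kcal/mol leads from 23.0 kcal/mol in electronic energy to 35.6 kcal/mol in free energy. The entropy term alone comes to +12.7 kcal/mol: at the saddle point two molecules move as one unit, and free motion has turned into vibration. Over 76 counted reactions of the class: a median of +12.0 kcal/mol, +11.7 kcal/mol to +12.3 kcal/mol for four in five; here it lies over that range. What to try on a further reaction of the class: add 12.0 kcal/mol, allow a margin of 0.3 kcal/mol; at least four cases in five stayed inside that. For this reaction the sum is 35.0 kcal/mol, the computed barrier 35.6 kcal/mol: a gap of 0.6 kcal/mol, outside the margin.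

How often such an estimate holds was counted on some computed cases of the class; for further cases it may hold less often.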